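What does it take to join both ends of a four-carbon chain to the carbon and the oxygen of an aldehyde group in a single step? The reaction as drawn is `Cl/[CH:4]=[CH:2]/[CH:6]=[CH2:9].N#Cc1cccc([CH:5]=[O:8])c1>>N#Cc1cccc([C@@H:5]2[CH2:9][CH:6]=[CH:2][C@@H:4](Cl)[O:8]2)c1`. The step drawn here, read from left to right, is a hetero-Diels-Alder reaction of a diene with a heterodienophile. Partner A is `[CH2:9]=[CH:6]/[CH:2]=[CH:4]/Cl`, which bears C2, C4, C6 and C9, and partner B is `N#Cc1cccc([CH:5]=[O:8])c1`, which bears C5 and O8. Chlorine stands on C4, at one end of the chain, and C9 at the other end is a methylene end. C5 carries the aldehyde hydrogen and a benzene ring with a cyano group. Two bonds must form, C9-C5 and C4-O8, and they close a six-membered ring containing O8. In the same drawing, C5-O8 drops to a single bond, C9-C6 and C2-C4 drop to single bonds, and C6-C2 rises to a double bond. How long are the new bonds at the saddle point, how far has each come, and where on the path does that point lie?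

The charges are IAO charges and the bond orders are of Wiberg's kind, in the IAO basis, at B3LYP-D3(BJ)/def2-SVP. The optimised structure has C9-C5 at 2.07 Å and C4-O8 at 1.98 Å at the transition state. In bond order, the structure has C9-C5 with a bond order of 0.47 and C4-O8 with a bond order of 0.38. C9-C5 stands at 47% of its change in bond order, and C4-O8 stands at 36% of its change in bond order. The two forming bonds have made 42% of their change in bond order on average, and the saddle point is central.

Which partner gives electrons to the other? Orbital energies speak to this: the gap from the HOMO of partner A to the LUMO of partner B at B3LYP-D3(BJ)/def2-SVP, 3.9 eV, is smaller than the gap from the HOMO of partner B to the LUMO of partner A at B3LYP-D3(BJ)/def2-SVP, 6.4 eV. Partner A has given up 0.24 e of charge at the transition state, and partner B has taken up 0.24 e of charge at the transition state.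

What does the shape change cost, and how high does the step climb? For these energies, unless the sentence names something else, read every energy as electronic energy at ωB97M-V/def2-TZVP on geometries from B3LYP-D3(BJ)/def2-SVP in the gas phase and every barrier as measured from the separated molecules. The transition state computed for this step is the exo one. The electronic distortion energy of partner A at B3LYP-D3(BJ)/def2-SVP in the gas phase, 27.8 kcal/mol, is larger than that of partner B, 13.8 kcal/mol. Against that cost stands an electronic interaction energy of -21.1 kcal/mol between the two distorted partners at the transition state at B3LYP-D3(BJ)/def2-SVP in the gas phase. The 27.8 kcal/mol of electronic energy to distort partner A, the 13.8 kcal/mol of electronic energy to distort partner B and the electronic interaction energy of -21.1 kcal/mol between them add up to the barrier of 20.5 kcal/mol in electronic energy above the separated molecules at B3LYP-D3(BJ)/def2-SVP in the gas phase. The calculation places the step at a barrier of 25.1 kcal/mol in electronic energy above the separated molecules at ωB97M-V/def2-TZVP//B3LYP-D3(BJ)/def2-SVP in the gas phase. Where does the step end? The product side comes with a -30.0 kcal/mol reaction energy in electronic energy between the separate, relaxed molecules of the two sides at ωB97M-V/def2-TZVP//B3LYP-D3(BJ)/def2-SVP in the gas phase.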